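Notes to self, one step: `CCOC(=O)C[S:8]C.C1CC1[CH2:9][Br:6]>>CCOC(=O)C[S@@+:8](C)[CH2:9]C1CC1.[Br-:6]`.

The forecaster's first thought was that the attacking sulfur would be neutral and that charge would have to be created on the way to the transition state. The step drawn here, read from left to right, is a bimolecular alkylation of a sulfide by an alkyl halide to a sulfonium salt. Partner A is `CCOC(=O)C[S:8]C`, which bears S8, and partner B is `[Br:6][CH2:9]C1CC1`, which bears Br6 and C9.

Reading the drawings first. S8 carries a methyl group and a methylene that leads on to the ester group. The other molecule has a three-membered carbon ring. C9 is the methylene between that ring and Br6. On the right of the arrow, S8 bears three carbons and a formal positive charge, and bromine stands alone as bromide. Two bonds are in play: S8-C9 forms and C9-Br6 breaks.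

Now the rest of the forecast, kept short. The forecaster reasoned that the ester group should pull on S8 by induction alone and should lower its nucleophilicity modestly. It reasoned that sulfur should be a soft and polarizable partner for a primary bromide. It thought the ring should donate some electron density to C9 at the transition state. It judged that C9 should behave as a somewhat activated primary carbon. The forecaster argued that a polar solvent would stabilise the new charge, but that this charge would still cost more than an anionic displacement would. The forecaster concluded that the neutral attacker and the penalty on sulfur should fix the height of the barrier, counted from the encounter of the two partners. It concluded that the transition state should be central. The forecaster pictured C9-Br6 stretched at the transition state and S8-C9 still long. The forecaster reasoned that S8-C9 should stay further from its final length than C9-Br6 from its initial one. It reasoned that bromide should leave easily and that sulfur bonds should be long.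

On to the calculation, and geometry comes first, since energies can wait. What does the saddle point look like? The optimised structure has a single imaginary frequency of 219i cm-1. Of the stretching of the two forming and breaking bonds in the imaginary mode, S8-C9 makes up 56%. The three reacting atoms make an angle S8-C9-Br6 of 157° at the transition state.

Next, the breaking bond. The path starts from C9-Br6 at 2.01 Å at the reactant end of the path and reaches C9-Br6 at 2.77 Å at the transition state. The forecast of 2.45 Å for C9-Br6 is 0.32 Å shorter than the calculated value.

Then the forming bond, taken from the other end. The path ends with S8-C9 at 1.84 Å at the product end of the path, and the saddle point has S8-C9 at 2.61 Å at the transition state. The forecast of 2.35 Å for S8-C9 is 0.26 Å shorter than the calculated value.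

Lengths alone leave open how much bonding is present, so bond orders come next. The charges are IAO charges and the bond orders are of Wiberg's kind, in the IAO basis, at B3LYP-D3(BJ)/ma-def2-SVP (with p functions on hydrogen). The saddle point carries a bond order of 0.31 for S8-C9 at the transition state and a bond order of 0.30 for C9-Br6. How far has each bond come? S8-C9 has made 33% of its change in bond order, and C9-Br6 has made 69% of its change in bond order. The two forming and breaking bonds have made 51% of their change in bond order on average, and the blind forecast that the transition state would be central holds: the transition state is central. C9-Br6 is further along than S8-C9 at the transition state. The path as a whole is worth a note too: the path runs in one stage.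

Now the orbitals of the two molecules, still ahead of any energy of the path. Partner A has the HOMO of partner A at -6.5 eV at B3LYP-D3(BJ)/ma-def2-SVP (with p functions on hydrogen), and partner B has the LUMO of partner B at -0.6 eV at B3LYP-D3(BJ)/ma-def2-SVP (with p functions on hydrogen). The gap from the HOMO of partner A to the LUMO of partner B at B3LYP-D3(BJ)/ma-def2-SVP (with p functions on hydrogen), 5.9 eV, is smaller than the gap from the HOMO of partner B to the LUMO of partner A at B3LYP-D3(BJ)/ma-def2-SVP (with p functions on hydrogen), 6.9 eV.

Energies last, and the convention goes down once. The level is ωB97M-V/def2-TZVP//B3LYP-D3(BJ)/ma-def2-SVP (with p functions on hydrogen) in a conductor-like polarizable continuum model of acetonitrile and the energies are given in free energy (low modes after Grimme, 1 M), unless something else is named; a barrier is counted from the complex of the two partners; the geometries were optimised in that medium too. Across the whole step, the calculation arrives at a -3.5 kcal/mol reaction energy in free energy (low modes after Grimme, 1 M) between the minima at the two ends of the path at ωB97M-V/def2-TZVP//B3LYP-D3(BJ)/ma-def2-SVP (with p functions on hydrogen) in a conductor-like polarizable continuum model of acetonitrile. Last comes the height of the barrier, level by level. The barrier in free energy (low modes after Grimme, 1 M) above the complex of the two partners in a conductor-like polarizable continuum model of acetonitrile, always with the saddle point and the minima on both sides as optimised at B3LYP-D3(BJ)/ma-def2-SVP (with p functions on hydrogen), comes to 13.6 kcal/mol at B3LYP-D3(BJ)/ma-def2-SVP (with p functions on hydrogen), 13.5 kcal/mol at B3LYP-D3(BJ)/def2-TZVP, 19.5 kcal/mol at M06-2X/def2-TZVP, 17.6 kcal/mol at PBE0-D3(BJ)/def2-TZVP and 19.7 kcal/mol at ωB97M-V/def2-TZVP. The blind forecast of 22.0 kcal/mol for the barrier in free energy (low modes after Grimme, 1 M) above the complex of the two partners at ωB97M-V/def2-TZVP//B3LYP-D3(BJ)/ma-def2-SVP (with p functions on hydrogen) in a conductor-like polarizable continuum model of acetonitrile lies 2.3 kcal/mol over the calculated value.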